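`c1(OCC(O)=O)ccc(cc1C)C[N:1]1Cc2ccccc2[C@H]1C(O)=O.[CH3:9][Cl:6]`

Two bonds go on the board, N1-C9 and C9-Cl6, and with them the step as drawn: `c1(OCC(O)=O)ccc(cc1C)C[N:1]1Cc2ccccc2[C@H]1C(O)=O.[CH3:9][Cl:6]>>Cc1cc(C[N@@+:1]2([CH3:9])Cc3ccccc3[C@H]2C(=O)O)ccc1OCC(=O)O.[Cl-:6]`. N1-C9 forms and C9-Cl6 breaks. In kind, the step is a halide displacement at carbon by a tertiary amine. Let us read the two sides slowly. The substrate carries a five-membered ring fused to a benzene ring. On the left, N1 is a member of that ring and has three carbon neighbours. On the right, N1 has four carbon neighbours and a formal positive charge, C9 is a methyl group on N1, and Cl6 stands alone as an anion.

Now we ask how high the saddle point between these two sides is. Is there one answer? Or does the answer depend on the kind of energy we quote, and on what we count from?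

We fix our terms: numbers mean gas-phase electronic energy, measured from the isolated molecules, save where noted. The neural network potential OrbMol v2 gave both geometries and energies. We take the bare electronic energy, and the calculation puts the saddle point at a barrier of 21.8 kcal/mol, in electronic energy, above the separate molecules. One initial conformer lies behind the barrier.

Next we turn to free energy, and one phrase needs a word. The treatment of low modes after Grimme gives each vibration an entropy between that of a harmonic oscillator and that of a free rotor, closer to the rotor the softer the vibration, while zero-point energy and enthalpy stay harmonic. Free energy (Grimme's treatment of low modes, 1 atm and 298 K) instead of electronic energy raises the barrier counted from the separate molecules by 13.9 kcal/mol. The saddle point then stands at a barrier of 35.7 kcal/mol, in free energy, above the separate molecules.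

Now the other question. Do we count from the substrate and the chloromethane taken apart, or from the two of them lying together as one unit? Back in electronic energy, the saddle point stands at a barrier of 29.8 kcal/mol, in electronic energy, above the two partners' complex. The electronic barrier is 8.0 kcal/mol higher from the complex of both partners than from the separate molecules. In free energy, the same saddle point stands at a barrier of 32.0 kcal/mol, in free energy, above the two partners' complex. The potential was fitted to ωB97M-V with def2-TZVPD.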